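Can you walk me through what happens when these two molecules react, from the structures onward?

Gladly, and we start from the drawing: `CN(C)C(=O)[C:8]#[N+:7][N-:3]C.C[N:6]=[CH2:4]>>CN(C)C(=O)[C:8]1=[N:7][N:3](C)[CH2:4][N:6]1C`. Take the reacting atoms one at a time and see what sits on them. C8 carries the dimethylamide group and is triple-bonded to N7, which bears the positive formal charge. N7 is joined to N3, which bears the negative formal charge and a methyl group. In the other molecule, N6 carries a methyl group and is double-bonded to C4, a methylene end.

As drawn, from left to right, this step is a 1,3-dipolar cycloaddition of a nitrile imine to an imine.

Now read the bonds off the two sides. Two bonds form, C8-N6 and N3-C4, and a ring of five atoms closes from C8, N7, N3, C4 and N6. N6-C4 drops to a single bond. C8-N7 is drawn as a double bond in the ring. The dimethylamide group stays on C8, and the two methyl groups stay on N3 and N6. C4 ends up between those two nitrogens as the ring's methylene. The ring as drawn carries no formal charges. That is all the drawing can tell us, and the rest comes from the calculation.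

Two conventions to begin with: unless something else is named, barriers are counted from the complex of the two partners and given in electronic energy, in the gas phase, at B3LYP-D3(BJ)/def2-SVP. And for the bonds: the bond orders are of Wiberg's kind, in the IAO basis.

Keep your eye on C8-N6 and N3-C4 in the calculation: once 1% of the stretch of the path in which the bonds change lies behind, the electronic energy at B3LYP-D3(BJ)/def2-SVP in the gas phase has come to 5.0 kcal/mol above the complex of the two partners; C8-N6 measures 2.60 Å (bond order 0.05), N3-C4 measures 2.59 Å (0.08).

Where does the transition state lie? The transition state lies at 32% of the stretch of the path in which the bonds change.

How high is it? The transition state carries a 10.0 kcal/mol barrier above the complex of the two partners, in electronic energy at B3LYP-D3(BJ)/def2-SVP in the gas phase, beside a 12.9 kcal/mol barrier above the complex of the two partners, in electronic energy at ωB97M-V/def2-TZVP//B3LYP-D3(BJ)/def2-SVP in the gas phase.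

How far have the two forming bonds come at that point? Early or late is judged here by the bond orders: on average the two forming bonds have come 24% of their way at the transition state (early under 40%, late over 60%), which makes it early; the place on the way, in per cent of the stretch, is a second measure. Along the path the bonds change in one stage.

Now we pass the transition state. Look once more at C8-N6 and N3-C4: once 99% of the stretch of the path in which the bonds change lies behind, the electronic energy at B3LYP-D3(BJ)/def2-SVP in the gas phase has come to 39.9 kcal/mol below the complex of the two partners; C8-N6 measures 1.44 Å (bond order 1.02), N3-C4 measures 1.49 Å (0.96).

The path goes on beyond the point at 99% of that stretch: the energy there is still 10.0 kcal/mol above the minimum at the product end of the path. The whole step comes to a -49.9 kcal/mol reaction energy between the minima at the two ends of the path, in electronic energy at B3LYP-D3(BJ)/def2-SVP in the gas phase.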